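`C[C:3]1=[CH:6]C[CH:2]=[CH:4]1.c1coc([CH:5]=[O:9])n1>>C[C:3]1=[CH:4][C@@H:2]2C[C@H:6]1[O:9][C@H:5]2c1ncco1`

`C[C:3]1=[CH:6]C[CH:2]=[CH:4]1.FC(F)[CH:5]=[O:9]>>C[C:3]1=[CH:4][C@@H:2]2C[C@H:6]1[O:9][C@H:5]2C(F)F`

The two reactions drawn here belong to one class: read from left to right, each is a hetero-Diels-Alder reaction of a diene with a heterodienophile.

Single change between the two: the group on C5, the aldehyde carbon. The oxazol-2-yl member carries an oxazole ring there, bonded through the ring carbon that stands between oxygen and nitrogen; the difluoromethyl member carries a carbon with two fluorines and one hydrogen. Everything else is identical. The diene is a cyclopentadiene with a methyl group on C3: C3-C6 and C2-C4 are its double bonds, C3 and C4 are joined by a single bond, and a methylene carbon links C2 and C6. The heterodienophile is the aldehyde, with its C5-O9 double bond. Two bonds form in both members: C2-C5 and C6-O9. No bond breaks as drawn. C5-O9 drops to a single bond, C3-C6 drops to a single bond, C2-C4 drops to a single bond, and C4-C3 rises to a double bond. The changed group therefore sits on an atom that gains a bond. The reacting atoms form a ring of six at the transition state, exo in both members. Each product is a bridged bicycle: C2, C4, C3, C6, O9 and C5 make a six-membered ring, with the methylene carbon bridging C2 and C6. C3, with its methyl group, is double-bonded to C4, and C5 bears the oxazol-2-yl or difluoromethyl group.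

The energies at both levels rest on the geometries optimised at B3LYP-D3(BJ)/def2-SVP; either member's barrier starts from the separated molecules; electronic energy and the gas phase apply to every barrier here; at 1.0 kcal/mol or less a gap counts as too close to call.

At B3LYP-D3(BJ)/def2-SVP the calculation gives 15.0 kcal/mol for the oxazol-2-yl member and 10.5 kcal/mol for the difluoromethyl member, a gap of 4.5 kcal/mol with the difluoromethyl member as the lower.

At ωB97M-V/def2-TZVP the barrier is 18.3 kcal/mol for the oxazol-2-yl member and 14.9 kcal/mol for the difluoromethyl member; the difluoromethyl member's is the lower by 3.4 kcal/mol.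

From B3LYP-D3(BJ)/def2-SVP to ωB97M-V/def2-TZVP the oxazol-2-yl member's barrier moves by +3.3 kcal/mol and the difluoromethyl member's by +4.4 kcal/mol; taken as the difluoromethyl member's barrier less the oxazol-2-yl member's, the gap is -4.5 kcal/mol at B3LYP-D3(BJ)/def2-SVP and -3.4 kcal/mol at ωB97M-V/def2-TZVP, a move of 1.1 kcal/mol.

With 1,481 pairs of 1,344 reactions of this class counted, by size, the median move is 5.6 kcal/mol for a barrier and 0.5 kcal/mol for a gap, and eight gaps of ten move by 1.1 kcal/mol or less; 1,091 of the pairs have a gap that is called at B3LYP-D3(BJ)/def2-SVP: at ωB97M-V/def2-TZVP the order is kept in 994 of these, turned round in 2 and too close to call in 95; the class's count takes in this pair too.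

Where a further pair of the class comes in, the estimate of the gap at ωB97M-V/def2-TZVP is the gap at B3LYP-D3(BJ)/def2-SVP, to within 1.1 kcal/mol in eight cases of ten; a barrier by itself moves by 5.6 kcal/mol in the median, at least twice as far as a gap (0.5 kcal/mol); these numbers leave aside how near either level comes to the truth.

With 1.1 kcal/mol, the move of this pair's gap lies within the allowance of 1.1 kcal/mol; the pair's order holds: the difluoromethyl member has the lower barrier at B3LYP-D3(BJ)/def2-SVP and at ωB97M-V/def2-TZVP.

How often such an estimate holds was counted on some computed cases of the class; for further cases it may hold less often.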